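`C[C:5]1(C)[C:7](=O)[O:4][C@@H:6]1c1ccc(C(F)(F)F)cc1`

Start with what sits on each atom of the ring. C5 carries two methyl groups. C6 carries one hydrogen and an aryl ring with a trifluoromethyl group in the para position. C7 carries the carbonyl oxygen, and O4 joins C7 to C6. You are looking at a four-membered lactone ring, and here is the step as drawn: `C[C:5]1(C)[C:7](=O)[O:4][C@@H:6]1c1ccc(C(F)(F)F)cc1>>C[C:5](C)=[C:7]=O.FC(F)(F)c1ccc([CH:6]=[O:4])cc1`. As drawn, from left to right, this step is a [2+2] cycloreversion of a beta-lactone to a ketene and a carbonyl compound.

Which bonds change? You can read that straight off the drawing: C5-C6 breaks and O4-C7 breaks, while C5-C7 rises to a double bond and C6-O4 rises to a double bond.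

What should all this cost? The forecaster reasoned that a ketene is a high-energy cumulene. It expected the two new pi bonds to leave the loss of two sigma bonds unpaid. The forecaster concluded that the reaction should be clearly uphill. It expected the saddle point to lie above the products, because both ring bonds should need stretching before the pi bonds develop. The forecaster reasoned that the aryl ring should support a partial positive charge on C6, and that the trifluoromethyl group should blunt that help.

So how high is the climb? For the count, barriers are counted from the reactant at its lowest located minimum; unless something else is named they are given in electronic energy, in the gas phase, at ωB97M-V/def2-TZVP//B3LYP-D3(BJ)/def2-SVP. The calculation arrives at a barrier of 60.5 kcal/mol in electronic energy above the reactant at its lowest located minimum at ωB97M-V/def2-TZVP//B3LYP-D3(BJ)/def2-SVP in the gas phase. The blind forecast of 52.0 kcal/mol for the barrier in electronic energy above the reactant at its lowest located minimum at ωB97M-V/def2-TZVP//B3LYP-D3(BJ)/def2-SVP in the gas phase lies 8.5 kcal/mol under the calculated value.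

Now ask where the count starts. Take the end of the path itself as your starting point, and you have a barrier of 60.5 kcal/mol in electronic energy above the minimum at the reactant end of the path at ωB97M-V/def2-TZVP//B3LYP-D3(BJ)/def2-SVP in the gas phase.

What happens if you keep the geometries and change the level? On the geometries optimised at B3LYP-D3(BJ)/def2-SVP, the saddle point's and those of the minima on both sides, the barrier in electronic energy above the reactant at its lowest located minimum in the gas phase comes to 52.3 kcal/mol at B3LYP-D3(BJ)/def2-SVP, 51.3 kcal/mol at B3LYP/6-31G(d), 61.4 kcal/mol at ωB97X-D/def2-TZVP and 60.5 kcal/mol at ωB97M-V/def2-TZVP. Take the two shifts in turn. Going from B3LYP-D3(BJ)/def2-SVP to B3LYP/6-31G(d)//B3LYP-D3(BJ)/def2-SVP, in electronic energy in the gas phase, moves the barrier, counted from the reactant at its lowest located minimum, by 1.0 kcal/mol, which counts as about the same. Going from B3LYP-D3(BJ)/def2-SVP to ωB97X-D/def2-TZVP//B3LYP-D3(BJ)/def2-SVP, in electronic energy in the gas phase, raises the barrier, counted from the reactant at its lowest located minimum, by 9.2 kcal/mol.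

Where does the step lead? The calculation gives a reaction energy in electronic energy between the minima at the two ends of the path at B3LYP-D3(BJ)/def2-SVP in the gas phase that comes to 25.5 kcal/mol. Next comes a reaction energy in electronic energy between the minima at the two ends of the path at ωB97M-V/def2-TZVP//B3LYP-D3(BJ)/def2-SVP in the gas phase that comes to 30.1 kcal/mol. You then have a reaction energy in electronic energy between the separate, relaxed molecules of the two sides at ωB97M-V/def2-TZVP//B3LYP-D3(BJ)/def2-SVP in the gas phase that comes to 34.9 kcal/mol. The blind forecast of 28.0 kcal/mol for the reaction energy in electronic energy between the separate, relaxed molecules of the two sides at ωB97M-V/def2-TZVP//B3LYP-D3(BJ)/def2-SVP in the gas phase lies 6.9 kcal/mol under the calculated value.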